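`CS(=O)(=O)[C:9]([CH:6]=[CH2:1])=[CH2:5].O=C[CH:3]=[CH2:4]`

Both reactions join the aldehyde `[CH2:4]=[CH:3]C=O` to a diene that carries one group on C9. In the diene `[CH2:1]=[CH:6][C:9](=[CH2:5])S(C)(=O)=O` that group is methylsulfonyl, joined through sulfur and bearing two oxygens and a methyl group; in the diene `[CH2:1]=[CH:6][C:9](=[CH2:5])Br` it is a single bromine atom. Nothing else differs between the two reactions. C9 is bonded to C5 and C6, and C1 is the far end of the diene. On the partner, C3 bears the aldehyde group and C4 is the methylene end. Two bonds form, C1-C4 and C5-C3, and a ring of six carbon atoms closes. C6-C9 rises to a double bond, while C1-C6, C9-C5 and C4-C3 each drop to a single bond. The changed group therefore stands on an atom that gains no new neighbour, right next to C5, which does. In both products it stays on C9, now part of the ring's double bond to C6.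

The forecaster reasoned that donation from the diene into the aldehyde's pi system should govern the step. The forecaster argued that a group pulling electrons out of the diene would weaken that donation and raise the barrier. The methylsulfonyl group was expected to draw density from the whole diene, including C1 and C5. Bromine was expected to withdraw by induction and give density back through its lone pairs. The forecaster thought that the sulfonyl oxygens would also add repulsion with the aldehyde. The forecaster concluded that the bromo member would have the lower barrier. It reasoned that a group on C9 should shift the barrier less than a group at a bonding terminus would.

Barriers are counted from the separated molecules; unless something else is named they are given in electronic energy, in the gas phase, at ωB97M-V/def2-TZVP//B3LYP-D3(BJ)/def2-SVP. The blind forecast that the bromo member would have the lower barrier does not hold: the barrier in electronic energy above the separated molecules at ωB97M-V/def2-TZVP//B3LYP-D3(BJ)/def2-SVP in the gas phase for the methylsulfonyl member, 13.8 kcal/mol, is lower than that for the bromo member, 17.3 kcal/mol. Set side by side, the barrier in electronic energy above the separated molecules at ωB97M-V/def2-TZVP//B3LYP-D3(BJ)/def2-SVP in the gas phase of the bromo member lies 3.5 kcal/mol above that of the methylsulfonyl member. For the size of that gap, the blind forecast of 2.5 kcal/mol for the gap by which the bromo member would lie below the other, both barriers taken in electronic energy above the separated molecules at ωB97M-V/def2-TZVP//B3LYP-D3(BJ)/def2-SVP in the gas phase, came out 6.0 kcal/mol too large.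

Each transition state can now be read bond by bond. The group stands on C9, and C5 is its neighbour. The next bond to ask about is C5-C3, and then C1-C4. The charges are IAO charges and the bond orders are of Wiberg's kind, in the IAO basis, at B3LYP-D3(BJ)/def2-SVP. C1-C4 at the transition state of the methylsulfonyl member, 2.11 Å, is shorter than C5-C3, 2.53 Å, and at the transition state of the methylsulfonyl member, C5-C3 is less advanced than C1-C4. C5-C3 at the transition state of the bromo member, 2.53 Å, is longer than C1-C4, 2.08 Å, and at the transition state of the bromo member, C5-C3 is less advanced than C1-C4. Along the path, the transition state is early in both members. Across the pair, the two members are about the same in the C1-C4 distance, the C5-C3 distance, the charge on C1, the charge on C4 and the charge on C3, all at the transition state. Next to the changed group, the charge on C5 at the transition state of the methylsulfonyl member, -0.24 e, is more positive than that at the transition state of the bromo member, -0.27 e. At the end of the step, the reaction energy in electronic energy between the separate, relaxed molecules of the two sides at ωB97M-V/def2-TZVP//B3LYP-D3(BJ)/def2-SVP in the gas phase for the methylsulfonyl member, -50.5 kcal/mol, is lower than that for the bromo member, -46.8 kcal/mol. Back at the barriers, the barrier in electronic energy above the separated molecules at B3LYP-D3(BJ)/def2-SVP in the gas phase for the bromo member, 10.2 kcal/mol, is higher than that for the methylsulfonyl member, 6.3 kcal/mol.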